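Exam question: follow the reaction `O=[N+]([O-])[c:2]1nc[cH:5][n:4][n:9]1.CC(C)(C)C[C:1]#[CH:7]>>CC(C)(C)C[c:1]1[c:2]([N+](=O)[O-])nc[cH:5][cH:7]1.[N:4]#[N:9]` along its path, bond by bond, and state the height of its barrier.

Two bonds have to be made, C2-C1 and C5-C7, and two have to be broken, C2-N9 and N4-C5. The ring of `O=[N+]([O-])[c:2]1nc[cH:5][n:4][n:9]1` is six-membered and holds three nitrogen atoms. Within it C2 bears the nitro group, C5 bears a hydrogen, and N4 and N9 are bonded to each other, with N9 on C2 and N4 on C5. In `[CH:7]#[C:1]CC(C)(C)C` the triple bond joins C1, which carries the side chain with the tert-butyl group, to C7, which carries a hydrogen. So C1 has to bond to C2 and C7 to C5, while N4 and N9 leave the ring as `N#N`. The new ring of `CC(C)(C)C[c:1]1[cH:7][cH:5]cn[c:2]1[N+](=O)[O-]` holds C1, C2, C5 and C7, and the nitro group on C2 stands next to the side chain on C1. The third ring nitrogen, which carries no label, stays in the ring. The bonds of the nitro group and of the side chain are neither made nor broken.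

As drawn, from left to right, this step is a Diels-Alder reaction of a triazine or pyridazine with an alkyne in which dinitrogen leaves in the same kinetic step. From the saddle point the path followed at this level leads down to the aromatic ring and dinitrogen and passes the bicyclic adduct's geometry without stopping at a minimum.

The setting, unless another is named: electronic energy, B3LYP-D3(BJ)/def2-SVP, the gas phase, with a barrier measured from the complex of the two partners. The bond orders are of Wiberg's kind, in the IAO basis. The path runs in two stages through a single transition state, with no minimum between them.

Where does the transition state lie? 15% of the stretch of the path in which the bonds change lies before the transition state. The pairs to read at this saddle point are C2 and C1 and C5 and C7 for the new bonds, C2 and N9 and N4 and C5 for the old ones. 15% into the stretch of the path in which the bonds change, the electronic energy at B3LYP-D3(BJ)/def2-SVP in the gas phase stands at 21.8 kcal/mol above the complex of the two partners; C2-C1 is 2.38 Å long (bond order 0.25), C5-C7 is 2.04 Å long (0.41), C2-N9 is 1.36 Å long (1.27), N4-C5 is 1.39 Å long (1.23). The climb to this saddle point comes out as a barrier of 21.8 kcal/mol at B3LYP-D3(BJ)/def2-SVP in the gas phase, in electronic energy, above the complex of the two partners, beside a barrier of 25.3 kcal/mol at ωB97M-V/def2-TZVP//B3LYP-D3(BJ)/def2-SVP in the gas phase, in electronic energy, above the complex of the two partners.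

How far have the four bonds come at the transition state? The four forming and breaking bonds have made 20% of their change in bond order at the transition state, on average: by that measure (under 40% early, over 60% late) it is early; where it lies on the way, in per cent of the stretch, is another measure.

Do the bonds change together or one after the other? Along the path C5-C7 changes before C2-N9, and along the path N4-C5 lags behind C2-C1. And how do the two breaking bonds stand to each other? Along the path N4-C5 and C2-N9 change together. By what point on the path have they made half of their change? C2-N9 has made half of its change by 70% of the stretch of the path in which the bonds change, and N4-C5 has made half of its change by 70% of that stretch.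

Now look once more at C2-C1, C5-C7, C2-N9 and N4-C5. 99% into the stretch of the path in which the bonds change, the electronic energy at B3LYP-D3(BJ)/def2-SVP in the gas phase stands at 63.9 kcal/mol below the complex of the two partners; C2-C1 is 1.41 Å long (bond order 1.28), C5-C7 is 1.41 Å long (1.37), C2-N9 is 2.26 Å long (0.09), N4-C5 is 2.34 Å long (0.08). From the point at 99% of that stretch the energy has 36.5 kcal/mol yet to fall to the minimum at the product end of the path. For the step as a whole the calculation gives a reaction energy of -100.4 kcal/mol at B3LYP-D3(BJ)/def2-SVP in the gas phase, in electronic energy, between the minima at the two ends of the path.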